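`Fc1ccc([N:9]=[N+:3]=[N-:7])cc1.C/[CH:2]=[CH:4]/C=O`

The reacting atoms form a ring of five: N9, N3 and N7 of the azide, C2 and C4 of the alkene. The azide is `Fc1ccc([N:9]=[N+:3]=[N-:7])cc1`, in which N9 carries the fluorophenyl group, N3 is the central nitrogen with the formal positive charge, and N7 is the terminal nitrogen with the formal negative charge. Its partner is `C/[CH:2]=[CH:4]/C=O`, in which C2 bears the methyl group and C4 bears the aldehyde group. The product `C[C@@H:2]1[N:9](c2ccc(F)cc2)[N:3]=[N:7][C@H:4]1C=O` is a five-membered heterocycle that holds all three nitrogens and both carbons.

Reading the two sides against each other gives the list of changes. Two bonds form: N9-C2 is a new bond, and N7-C4 is a new bond as well. The bond C2-C4 drops to a single bond, and N9-N3 drops to a single bond too. In the product N9 is bonded to the aryl group, to C2 and to N3, and N7 is bonded to C4 and to N3. The formal charges on N3 and N7 are gone in the product as drawn.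

The drawing leaves several things open. How high is the barrier? Where on the path does the transition state lie? How far have the two new bonds come at that place, and does the ring close in one event or in several? Answering them needs conventions for energies and for bonds. For the energies, the level is B3LYP-D3(BJ)/def2-SVP in the gas phase and the energies are given in electronic energy, unless something else is named; a barrier is counted from the complex of the two partners. For the bonds, the charges are IAO charges and the bond orders are of Wiberg's kind, in the IAO basis.

The path is followed from the reactant end, with the two contacts between nitrogen and carbon as the thing to watch. As to its position, the transition state lies at 45% of the stretch of the path in which the bonds change. The separations and bond orders of the two contacts there are the quantities of interest: 45% into the stretch of the path in which the bonds change, the electronic energy at B3LYP-D3(BJ)/def2-SVP in the gas phase stands at 17.4 kcal/mol above the complex of the two partners; N9-C2 is 2.08 Å long (bond order 0.36), N7-C4 is 2.21 Å long (0.32). On the position of this saddle point, judged by how far the bond changes have come, the transition state is early. On the two new bonds, N9-C2 and N7-C4 are about equally far along at the transition state.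

The energy of this point is the barrier of the path, and the calculation finds a barrier in electronic energy above the complex of the two partners at B3LYP-D3(BJ)/def2-SVP in the gas phase that comes to 17.4 kcal/mol. A single-point energy on the same geometries yields a barrier in electronic energy above the complex of the two partners at ωB97M-V/def2-TZVP//B3LYP-D3(BJ)/def2-SVP in the gas phase that comes to 22.2 kcal/mol.

Beyond the saddle point the question of how the ring closes remains. In the computed bond orders, along the path the bonds change in one stage. The progress of each contact can also be located separately. For the contact at the aryl-bearing nitrogen, N9-C2 reaches half of its change at 54% of the stretch of the path in which the bonds change. For the contact at the terminal nitrogen, N7-C4 reaches half of its change at 58% of that stretch.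

What is left to look at is the product side of the path, where the same two distances and the energy are read once again: 76% into the stretch of the path in which the bonds change, the electronic energy at B3LYP-D3(BJ)/def2-SVP in the gas phase stands at 5.4 kcal/mol above the complex of the two partners; N9-C2 is 1.73 Å long (bond order 0.75), N7-C4 is 1.87 Å long (0.70).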